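The forecaster's first thought on seeing the structures would concern how the two molecules should meet, end to end. The reaction is drawn as `[CH2:1]=[N+:4]=[N-:2].COC(OC)[C:7]#[CH:8]>>COC(OC)[C:7]1=[CH:8][N:2]=[N:4][CH2:1]1`. The step drawn here, read from left to right, is a 1,3-dipolar cycloaddition of a diazo compound to an alkyne. Here partner A is `[CH2:1]=[N+:4]=[N-:2]`, which bears C1, N2 and N4, and partner B is `[CH:8]#[C:7]C(OC)OC`, which bears C7 and C8. C7 carries the dimethoxymethyl group and C8 carries a hydrogen. C1 and C7 join in a new bond and N2 and C8 join in another, so a ring of five atoms closes: C1, C7, C8, N2 and N4. In the drawing, C1-N4 drops to a single bond and the triple bond C7-C8 drops to a double bond.

The forecaster reasoned that the dimethoxymethyl group would be only weakly electron-withdrawing by induction. It reasoned that this group would not be conjugated with the triple bond and would neither activate nor deactivate it strongly. The forecaster judged partner A to be a high-energy dipole. It reasoned that the weak polarization would keep the barrier from being very low. The forecaster reasoned that the dipole end making the stronger orbital contact should be further advanced. It thought that the carbon end of the dipole would carry most of the nucleophilic frontier density. It also thought, probably mistakenly, that C7 would be the more electrophilic alkyne carbon; that is more likely the terminal carbon, C8. The forecaster expected C1-C7 to be the shorter forming bond at the transition state and N2-C8 the longer one. The forecaster expected an early transition state because the step should be strongly exothermic. It also pictured the forming bonds as still long and the alkyne as only slightly bent.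

In the calculation, the path runs in one stage. The optimised saddle point has C1-C7 measuring 2.23 Å at the transition state. The forecast of 2.22 Å for C1-C7 turned out 0.01 Å too short, which counts as a hit. In the ring, the computed structure has C1-C7 measuring 1.49 Å at the product end of the path. The saddle point also has N2-C8 measuring 2.39 Å at the transition state. The forecast of 2.50 Å for N2-C8 turned out 0.11 Å too long, which counts as a hit. The ring has N2-C8 measuring 1.43 Å at the product end of the path.

Bond orders take the question further, and the bond orders are of Wiberg's kind, in the IAO basis and the charges are IAO charges, at B3LYP-D3(BJ)/def2-SVP. The saddle point carries a C1-C7 bond order of 0.30 at the transition state and an N2-C8 bond order of 0.24. The bonds already present in the partners stand at a C1-N4 bond order of 1.34, a C7-C8 bond order of 2.59 and an N4-N2 bond order of 2.31. C1-C7 has covered 29% of the way to its product bond order, and N2-C8 has covered 21% of the way to its product bond order. The two forming bonds have made 25% of their change in bond order on average, and the structure has a synchronicity of 0.85 at the transition state. On the look of the saddle point, the blind forecast that the transition state would be early holds: the transition state is early.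

For the energies, unless the sentence names something else, read every energy as electronic energy with zero-point energy at M06-2X/def2-TZVP on geometries from B3LYP-D3(BJ)/def2-SVP in the gas phase and every barrier as measured from the complex of the two partners. Across the whole step the calculation has a -46.6 kcal/mol reaction energy at M06-2X/def2-TZVP//B3LYP-D3(BJ)/def2-SVP in the gas phase, in electronic energy with zero-point energy, between the minima at the two ends of the path. Reshaping the partners is the price of reaching the saddle point: the electronic distortion energy of partner B at B3LYP-D3(BJ)/def2-SVP in the gas phase, 9.1 kcal/mol, is smaller than that of partner A, 14.9 kcal/mol. The 14.9 kcal/mol of electronic energy to distort partner A, the 9.1 kcal/mol of electronic energy to distort partner B and the electronic interaction energy of -13.9 kcal/mol between them add up to the barrier of 10.1 kcal/mol in electronic energy above the separated molecules at B3LYP-D3(BJ)/def2-SVP in the gas phase. Starting from the complex, the calculation arrives at a 19.5 kcal/mol barrier at M06-2X/def2-TZVP//B3LYP-D3(BJ)/def2-SVP in the gas phase, in electronic energy with zero-point energy, above the complex of the two partners. The blind forecast of 14.0 kcal/mol for the barrier in electronic energy with zero-point energy above the complex of the two partners at M06-2X/def2-TZVP//B3LYP-D3(BJ)/def2-SVP in the gas phase turned out 5.5 kcal/mol too low.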